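`c1ccc([C:2]#[N+:3][S-:1])cc1.C[C:4]#[C:7]c1ccco1`

A phenyl group sits on C2 of the nitrile sulfide. C2 is bonded to N3, and N3 to the terminal sulfur S1. The alkyne carries a methyl group on C4 and a furyl group on C7. As drawn, the reaction is `c1ccc([C:2]#[N+:3][S-:1])cc1.C[C:4]#[C:7]c1ccco1>>C[c:4]1[s:1][n:3][c:2](-c2ccccc2)[c:7]1-c1ccco1`. The step drawn here, read from left to right, is a 1,3-dipolar cycloaddition of a nitrile sulfide to an alkyne. C2-C7 and S1-C4 form in this step, so the furyl group ends up beside the phenyl-bearing carbon and the methyl group ends up beside sulfur. The product holds a five-membered ring.

What should these structures do, judged from the drawing alone? The forecaster reasoned that the dipole was reactive because its sulfur-nitrogen bond was weak. The forecaster judged that an internal alkyne should react somewhat less readily than a terminal one. It expected an approach led by sulfur to keep the transition state early. The forecaster expected the step to release energy, since two pi bonds would be traded for two sigma bonds. The forecaster expected the weak dipole to be consumed and an aromatic ring with two aryl groups to form, and both should make the step run downhill.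

How high is the saddle point, then? A height needs a convention. Unless the sentence names something else, read every energy as electronic energy at ωB97M-V/def2-TZVP on geometries from B3LYP-D3(BJ)/def2-SVP in the gas phase and every barrier as measured from the separated molecules. The calculation gives a barrier of 11.1 kcal/mol above the separated molecules, in electronic energy at ωB97M-V/def2-TZVP//B3LYP-D3(BJ)/def2-SVP in the gas phase. The blind forecast of 13.0 kcal/mol for the barrier in electronic energy above the separated molecules at ωB97M-V/def2-TZVP//B3LYP-D3(BJ)/def2-SVP in the gas phase turned out 1.9 kcal/mol too high, which counts as a hit.

Where else can the count begin? The two partners can meet in a complex on the way to the saddle point, and that minimum serves as a second starting point. Measured from there, the same saddle point has a barrier of 19.2 kcal/mol above the complex of the two partners, in electronic energy at ωB97M-V/def2-TZVP//B3LYP-D3(BJ)/def2-SVP in the gas phase. The two zeros can also be compared on the level of the geometries. Counted from the complex of the two partners the barrier in electronic energy at B3LYP-D3(BJ)/def2-SVP in the gas phase is 10.0 kcal/mol higher than counted from the separated molecules. The depth of the complex is no sharp number here: in a double-zeta basis close partners borrow each other's basis functions, and that lowers both the complex and the transition state by a few kcal/mol against the separated molecules.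

What do the same geometries give at other levels? The barrier in electronic energy above the separated molecules in the gas phase, always with the saddle point and the minima on both sides as optimised at B3LYP-D3(BJ)/def2-SVP, comes to 8.1 kcal/mol at B3LYP-D3(BJ)/def2-SVP, 8.4 kcal/mol at B3LYP-D3(BJ)/6-31G(d), 11.3 kcal/mol at ωB97X-D/def2-SVP, 14.4 kcal/mol at ωB97X-D/def2-TZVP and 11.1 kcal/mol at ωB97M-V/def2-TZVP. Each value can be set against the level of the geometries. Going from B3LYP-D3(BJ)/def2-SVP to B3LYP-D3(BJ)/6-31G(d)//B3LYP-D3(BJ)/def2-SVP, in electronic energy in the gas phase, moves the barrier, counted from the separated molecules, by 0.3 kcal/mol: the two values count as about the same. Next, going from B3LYP-D3(BJ)/def2-SVP to ωB97X-D/def2-SVP//B3LYP-D3(BJ)/def2-SVP, in electronic energy in the gas phase, raises the barrier, counted from the separated molecules, by 3.2 kcal/mol. One comparison remains: going from B3LYP-D3(BJ)/def2-SVP to ωB97X-D/def2-TZVP//B3LYP-D3(BJ)/def2-SVP, in electronic energy in the gas phase, raises the barrier, counted from the separated molecules, by 6.3 kcal/mol.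

Where does the step lead? The step has a reaction energy that comes to -83.9 kcal/mol between the separate, relaxed molecules of the two sides, in electronic energy at ωB97M-V/def2-TZVP//B3LYP-D3(BJ)/def2-SVP in the gas phase. Its path has a reaction energy that comes to -75.8 kcal/mol between the minima at the two ends of the path, in electronic energy at ωB97M-V/def2-TZVP//B3LYP-D3(BJ)/def2-SVP in the gas phase. The same path has a reaction energy that comes to -65.3 kcal/mol between the minima at the two ends of the path, in electronic energy at B3LYP-D3(BJ)/def2-SVP in the gas phase. The blind forecast of -65.0 kcal/mol for the reaction energy in electronic energy between the separate, relaxed molecules of the two sides at ωB97M-V/def2-TZVP//B3LYP-D3(BJ)/def2-SVP in the gas phase turned out 18.9 kcal/mol too high.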